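All the forecaster had to work with was the drawing, the list of bonds that change, the level and the medium. It saw no number from the calculation, so it could not see how long any bond becomes at the saddle point, how high that point stands, or where on the path it lies. The drawing is this: `C[Si:4](C)(C)[N:5](c1cccc(C#N)c1)[CH:1]=[O:3]>>C[Si:4](C)(C)[O:3]/[CH:1]=[N:5]/c1cccc(C#N)c1`. On the left, the trimethylsilyl group stands on N5, which also carries an aryl ring with a cyano group in the meta position and the formyl group made of C1 and O3. On the right, silicon stands on O3, and C1 and N5 are doubly bonded. So Si4-O3 forms and Si4-N5 breaks, while N5-C1 rises to a double bond and C1-O3 drops to a single bond. The step drawn here, read from left to right, is a 1,3-shift of a silyl group from nitrogen to oxygen.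

The forecaster pictured silicon passing from N5 to O3 through a five-coordinate arrangement. It reasoned that silicon tolerates such an arrangement well. The forecaster argued that the cyano-bearing ring would pull electron density from N5 and weaken the silicon-nitrogen bond. It also reasoned that oxygen would bind silicon strongly. The forecaster concluded that these points together fixed its figure for the barrier. Both bonds at silicon should be long at the saddle point, each stretched beyond a normal single bond and close to the other in length. The forecaster judged that the saddle point should lie near the middle of the path, because the shift would run mildly downhill while the bonding on the two sides would be alike.

The place to start is the saddle point itself, and the optimised structure has a single imaginary frequency of 201i cm-1. Along the path the bonds change in one stage.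

Take the nitrogen side. The calculation has an Si4-N5 distance of 1.83 Å at the reactant end of the path and an Si4-N5 distance of 2.10 Å at the transition state. The forecast of 2.10 Å for Si4-N5 is exactly the calculated value and counts as a hit.

Turning to the oxygen side, the product has an Si4-O3 distance of 1.74 Å at the product end of the path, and the saddle point has an Si4-O3 distance of 2.05 Å at the transition state. The forecast of 2.05 Å for Si4-O3 is exactly the calculated value and counts as a hit.

Distances alone leave open how much of each bond is still there, so the next thing to look at is bond order. The charges are IAO charges and the bond orders are of Wiberg's kind, in the IAO basis, at B3LYP-D3(BJ)/def2-SVP. At silicon the computed structure has an Si4-O3 bond order of 0.36 at the transition state and an Si4-N5 bond order of 0.42. Around C1 it has an N5-C1 bond order of 1.48 and a C1-O3 bond order of 1.41. As the structure crosses the saddle point, Si4-O3 makes up 68% of the stretching of the two forming and breaking bonds in the imaginary mode, and Si4-N5 makes up 32% of the stretching of the two forming and breaking bonds in the imaginary mode. How far have the two bonds at silicon come? Si4-O3 stands at 52% of its change in bond order at the transition state, and Si4-N5 stands at 43% of its change in bond order. The two forming and breaking bonds have made 48% of their change in bond order on average. The blind forecast that the transition state would be central holds: this is a central transition state.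

That leaves the energies, beginning with the ground rules. Unless something else is named, an energy here is an electronic energy at ωB97M-V/def2-TZVP on geometries from B3LYP-D3(BJ)/def2-SVP in the gas phase, and a barrier is counted from the reactant at its lowest located minimum. Comparing the two ends of the step, the calculation gives a reaction energy of -0.3 kcal/mol in electronic energy between the separate, relaxed molecules of the two sides at ωB97M-V/def2-TZVP//B3LYP-D3(BJ)/def2-SVP in the gas phase.

What do the surroundings do to the climb? Going from the gas phase to a conductor-like polarizable continuum model of acetonitrile at B3LYP-D3(BJ)/def2-SVP, in electronic energy, moves the barrier, counted from the reactant at its lowest located minimum, by 0.8 kcal/mol, which counts as about the same. Going from the gas phase to a conductor-like polarizable continuum model of toluene at B3LYP-D3(BJ)/def2-SVP, in electronic energy, moves the barrier, counted from the reactant at its lowest located minimum, by 0.4 kcal/mol, which counts as about the same.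

And how high is the climb itself, method by method? Keeping the structures of the saddle point and of the minima on both sides as B3LYP-D3(BJ)/def2-SVP gave them, the barrier in electronic energy above the reactant at its lowest located minimum in the gas phase is 20.0 kcal/mol at B3LYP-D3(BJ)/def2-SVP, 19.1 kcal/mol at B3LYP-D3(BJ)/6-31G(d), 21.4 kcal/mol at M06-2X/6-311+G(d,p), 19.7 kcal/mol at M06-2X/def2-TZVP and 18.5 kcal/mol at ωB97M-V/def2-TZVP. The blind forecast of 22.0 kcal/mol for the barrier in electronic energy above the reactant at its lowest located minimum at ωB97M-V/def2-TZVP//B3LYP-D3(BJ)/def2-SVP in the gas phase lies 3.5 kcal/mol over the calculated value.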